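`COC(=O)C[N:5]=[N+:3]=[N-:1].O=C[CH:4]=[CH2:7]>>COC(=O)C[N:5]1[N:3]=[N:1][C@@H:4](C=O)[CH2:7]1`

`COC(=O)C[N:5]=[N+:3]=[N-:1].COC(=O)O[CH:4]=[CH2:7]>>COC(=O)C[N:5]1[N:3]=[N:1][C@H:4](OC(=O)OC)[CH2:7]1`

The two reactions shown share their class: either one, taken from left to right as drawn, is a 1,3-dipolar cycloaddition of an azide to an alkene.

A single group separates the two structures: C4 bears a formyl group in the formyl member and a methoxycarbonyloxy group in the methoxycarbonyloxy member. The left-hand side of each reaction holds two separate molecules. One is the same azide in both members: a chain of three nitrogen atoms, N5, N3 and N1, with N5 bonded to the methylene carbon of a methyl ester fragment, a positive formal charge on N3 and a negative formal charge on N1. The other is an alkene in which C4 is doubly bonded to C7, a terminal methylene carbon. The right-hand side of each reaction holds one molecule, with a ring of five atoms, N5, N3, N1, C4 and C7, and no formal charges. Two bonds stand there that the left-hand side lacks, N5-C7 and N1-C4, and these close the ring. No bond drawn on the left-hand side is gone on the right-hand side. N5-N3 and C7-C4, each drawn double on the left-hand side, are drawn single on the right-hand side. The changed group sits directly on an atom whose bonds change, on both sides. On the left-hand side C4 is an alkene carbon, bonded to the group through the formyl carbon in the formyl member and through an oxygen atom in the methoxycarbonyloxy member. On the right-hand side the group stands on C4 as a ring carbon bonded to N1 and C7.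

What is compared throughout is the electronic reaction energy in the gas phase; a reaction energy is, for both members, the difference between the separate, relaxed molecules of the two sides, left-hand side subtracted from right-hand side; the four numbers rest on the structures optimised at B3LYP-D3(BJ)/def2-SVP; reaction energies are ranked with their signs, the more negative being the lower, and not ranked at 1.0 kcal/mol or less apart. For the reaction energy at B3LYP-D3(BJ)/def2-SVP the calculation returns -27.8 kcal/mol for the formyl member and -30.0 kcal/mol for the methoxycarbonyloxy member, so that the methoxycarbonyloxy member lies 2.2 kcal/mol lower. The reaction energies at B3LYP-D3(BJ)/def2-TZVP are -19.8 kcal/mol (the formyl member) and -21.3 kcal/mol (the methoxycarbonyloxy member): the methoxycarbonyloxy member is lower in reaction energy by 1.5 kcal/mol. Run the methoxycarbonyloxy member's reaction forwards and the formyl member's backwards, on paper: the energy of that exchange is the methoxycarbonyloxy member's reaction energy less the formyl member's. As the level changes, the formyl member's reaction energy shifts by +8.0 kcal/mol, the methoxycarbonyloxy member's by +8.7 kcal/mol; the difference between the two changes by 0.7 kcal/mol, from -2.2 kcal/mol to -1.5 kcal/mol. From 758 reactions of this class 837 pairs were formed and counted: a reaction energy shifts by 6.8 kcal/mol in the median, a difference by 0.5 kcal/mol (sizes only); eight in ten differences change by 1.0 kcal/mol at most; a lower member can be named at B3LYP-D3(BJ)/def2-SVP in 574 pairs: at B3LYP-D3(BJ)/def2-TZVP the same member is lower in 490, the other in 1, and the call is too close in 83; this pair was itself counted for the class. For a pair of the class that was not counted, take the difference as it stands at B3LYP-D3(BJ)/def2-SVP and use that value at B3LYP-D3(BJ)/def2-TZVP: eight pairs out of ten stay within 1.0 kcal/mol; the ranking is kept in 490 of 574 ranked pairs; single reaction energies are shifted at least twice as much, 6.8 kcal/mol against 0.5 kcal/mol in the median; the counts compare one setting with the other and give no verdict on either level. Held against that rule, this pair's difference changes by 0.7 kcal/mol, within the rule's 1.0 kcal/mol; at B3LYP-D3(BJ)/def2-SVP as at B3LYP-D3(BJ)/def2-TZVP, the lower reaction energy belongs to the methoxycarbonyloxy member.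

How often such an estimate holds was counted on some computed cases of the class; for further cases it may hold less often.

The reaction energies are better taken from ωB97M-V/def2-TZVP, which on the same geometries gives -29.5 kcal/mol for the formyl member and -30.9 kcal/mol for the methoxycarbonyloxy member.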